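`C[C:5](N)=[O:10].N#[C:1][O:3]N>>C[C:5](N)([O:10][C:1]#N)[O:3]N` is the first reaction and `O[C:13](O)=[NH:6].C=[C:2]=[CH:4][CH2:8]C>>C=[C:2](/[CH:4]=[CH:8]\C)[C:13](O)(O)[NH2:6]` is the second reaction, and I read them the way I read any scheme handed to me, atom by atom.

In the opening drawing the molecule on the left is acetamide. C5 is its carbonyl carbon: it carries a methyl group and an amino group, and it is double-bonded to O10. O10 is the carbonyl oxygen, with that double bond as its one link. The partner is a short chain of four heavy atoms: a cyano nitrogen, C1, O3 and an amino nitrogen. C1 is the carbon of the cyano group, and its single bond goes to O3. O3 is a bridging oxygen, with C1 on one side and an amino group on the other.

The second drawing also opens with two molecules. C13 is a carbon with two hydroxyl groups on it, double-bonded to N6. N6 is an imine nitrogen bearing one hydrogen. The partner is a chain of five carbons with an allene at one end. C2 is the middle carbon of that allene, double-bonded to a methylene end on one side and to C4 on the other. C4 is the allene's third carbon and carries one hydrogen. C8 is the saturated carbon next to C4, with a methyl group on it. H8 is one of the two hydrogens on C8.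

Now to what changes in the first reaction. Two bonds form and one breaks. C5-O3 forms, joining the bridging oxygen to the carbonyl carbon. O10-C1 forms, joining the carbonyl oxygen to the cyano carbon. O3-C1 breaks, which takes the cyano group off the oxygen that bore it at the start. C5-O10 drops to a single bond. The cyano group has changed oxygens, from O3 to O10, and O3 with its amino group now sits on C5. C5, O10, C1 and O3 are the reacting atoms, and at the transition state they form a ring of four atoms. The product is one molecule in which C5 has four single bonds, to the methyl carbon, the amino nitrogen, O10 and O3. The carbonyl group of the amide is gone. In its place stands a carbon that bears an amino group and two oxygens, one of them capped by the cyano group and the other by a second amino group. The triple bond of the cyano group is drawn the same on both sides.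

Now to what changes in the second reaction. Here too two bonds form and one breaks, and three others change their order. C13-C2 forms, a carbon-carbon bond from the imine carbon to the middle carbon of the allene. N6-H8 forms, giving the nitrogen its second hydrogen. C8-H8 breaks, which takes that hydrogen off the saturated carbon. C13-N6 drops to a single bond. C2-C4 drops to a single bond. C4-C8 rises to a double bond. H8 has travelled from C8 to N6. C13, C2, C4, C8, H8 and N6 are the reacting atoms, and at the transition state they form a ring of six atoms. The product is again one molecule. C13 now has four single bonds, to two hydroxyl oxygens, to N6 and to C2, and N6 has become an amino nitrogen. C2 keeps its double bond to the methylene end, and the methyl group stays on C8. The allene is gone, and a diene stands in its place, with two carbon-carbon double bonds joined through one single bond.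

Now the two drawings side by side. Each goes from two molecules to one, and each has two bonds forming and one breaking. In each a carbon with a double bond to oxygen or nitrogen opens up and ends with four single bonds. In each the oxygen or nitrogen of that double bond picks up the group that moves. That group is a cyano group in the first reaction, going from one oxygen to another, and a hydrogen in the second reaction, going from carbon to nitrogen. The new bonds are two carbon-oxygen bonds in the first reaction, and one carbon-carbon bond and one bond from nitrogen to hydrogen in the second reaction. The ring of reacting atoms is two carbons and two oxygens in the first reaction; in the second reaction it is four carbons, a nitrogen and a hydrogen. The first reaction changes no carbon-carbon bond, while the second reaction changes three.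

Count the hydrogens among the named atoms and one or more of the bonds that form or break in the second reaction end at a hydrogen atom, in the first reaction none does; both start from two molecules and end as one; the two are paired because their electronic barriers lie within 5.0 kcal/mol, their heavy atoms within three, they share no molecule and are not of one class.

The level is ωB97M-V/def2-TZVP on geometries from B3LYP-D3(BJ)/def2-SVP in the gas phase throughout; each barrier is counted from the separated molecules. Temperature 298.15 K; zero-point and thermal terms from a frequency calculation at B3LYP-D3(BJ)/def2-SVP.

From electronic energy to free energy, the first reaction's barrier in kcal/mol reads 43.1 (electronic energy), 44.8 (zero-point energy added), 43.5 (enthalpy), 58.5 (free energy, harmonic, 1 atm), 56.3 (free energy, low modes after Grimme, 1 M).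

From electronic energy to free energy, the second reaction's barrier in kcal/mol reads 46.9 (electronic energy), 44.8 (zero-point energy added), 44.5 (enthalpy), 57.2 (free energy, harmonic, 1 atm), 55.7 (free energy, low modes after Grimme, 1 M).

At 298.15 K a move of the standard state from 1 atm to 1 M takes 1.9 kcal/mol (RT ln 24.46) off both free-energy barriers: two molecules become one saddle point in each reaction. The low modes' treatment after Grimme moves the first reaction's barrier by -0.3 and the second's by +0.4 kcal/mol in the last step, apart from the standard state.

The second reaction's barrier is the higher by 3.8 kcal/mol in electronic energy; in free energy (low modes after Grimme, 1 M) no more than 1.0 kcal/mol lies between the two. Zero-point energy gives +3.8, the step to enthalpy -1.0, the step to free energy +2.3 and the last step -0.7 kcal/mol to the first reaction's barrier less the second's: in sum +4.4 kcal/mol, from -3.8 kcal/mol in electronic energy to +0.6 kcal/mol in free energy (low modes after Grimme, 1 M); a plus raises the first reaction's barrier against the second's. The largest of the four parts is that of zero-point energy; in 57 of every 100 pairs of this kind (a hydrogen at the changing bonds in one reaction alone; both from two molecules to one) drawn as this one is, computed alike, in which one step leads at all, the same step leads; what zero-point energy gives, the step to enthalpy takes back in part. Adding zero-point energy moves the second reaction's barrier by -2.1 and the first reaction's by +1.7 kcal/mol: the second reaction's step is the lower by 3.8 kcal/mol.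

C8-H8, the bond that breaks in the second reaction, sits on the saturated carbon of the chain, right next to the allene carbon C4. Above 2,500 cm-1 the first reaction has seven modes in the two separate molecules and seven at the saddle point, the second eleven and ten; in both the first count equals the number of bonds to hydrogen atoms; in the second reaction one bond to hydrogen breaks, C8-H8, and one such mode is missing at the saddle point; in the first reaction none breaks and none is missing. Sort the stretches of the bonds to hydrogen from everything else and the modes above 2,500 cm-1 move the first reaction's barrier by -0.3 and the second's by -4.4 kcal/mol: the second reaction's part is the lower by 4.1 kcal/mol; all other modes together move the first's by +2.0 and the second's by +2.3 kcal/mol.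

Our own pair has a single hydrogen on the move, in the second drawing, and in this pair, as in 67 of 100 of its kind, the lower zero-point step is that of the reaction with a hydrogen among the atoms whose bonds form or break; here every pair of the kind is counted, whichever step leads, and only the two zero-point steps are compared. In the second reaction one stretch of a bond to hydrogen, a mode above 2,500 cm-1, is there in the two separate molecules and not at the saddle point: that of the bond that breaks; its zero-point energy comes off the barrier; the modes above 2,500 cm-1 put 4.1 kcal/mol between the two zero-point steps, and all other modes together take back 0.3 kcal/mol of it.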